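`CC[C:10](CC)([CH2:9]C(=O)C(F)(F)F)[S@@:6](C)=[O:3]`

The reactant is drawn as `CC[C@:10](CC(=O)C(F)(F)F)([CH2:2]C)[S@@:6](C)=[O:3]`. C10 carries S6, two ethyl groups and a methylene that leads on to the ketone with its trifluoromethyl group. S6 carries a methyl group and O3. One ethyl group has its methylene labelled C2, and H2 sits there. The methylene of the ketone chain is labelled C9 in the drawing of path 3, and H9 sits there. C9 lies between C10 and the carbonyl carbon.

Which bonds must change? All three paths pass a hydrogen to O3 and break C10-S6, and the carbon that gives up the hydrogen ends doubly bonded to C10. Paths 1 and 2 both use H2: H2-O3 forms, H2-C2 breaks, C10-S6 breaks, S6-O3 drops to a single bond and C2-C10 rises to a double bond. Path 1 is drawn as `CC[C@:10](CC(=O)C(F)(F)F)([CH2:2]C)[S@@:6](C)=[O:3]>>CC/[C:10](CC(=O)C(F)(F)F)=[CH:2]/C.C[S:6][OH:3]`, and path 2 as `CC[C@:10](CC(=O)C(F)(F)F)([CH2:2]C)[S@:6](C)=[O:3]>>CC/[C:10](CC(=O)C(F)(F)F)=[CH:2]\C.C[S:6][OH:3]`. They part in the geometry of the double bond, with `C/[CH:2]=[C:10](/CC)CC(=O)C(F)(F)F` on path 1 and `C/[CH:2]=[C:10](\CC)CC(=O)C(F)(F)F` on path 2. The reactants drawn for these two paths are mirror images, but either enantiomer can take any of the three paths. Path 3 uses H9: H9-O3 forms, H9-C9 breaks, C10-S6 breaks, S6-O3 drops to a single bond and C9-C10 rises to a double bond. It is drawn as `CC[C:10](CC)([CH2:9]C(=O)C(F)(F)F)[S@@:6](C)=[O:3]>>CC[C:10](CC)=[CH:9]C(=O)C(F)(F)F.C[S:6][OH:3]`, and its alkene `CCC(=CC(=O)C(F)(F)F)CC` has the double bond next to the carbonyl. The small molecule left over on every path is `CSO`.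

What should the structures lead one to expect? The forecaster reasoned that the carbonyl next to C9 would strongly acidify H9. It thought that the trifluoromethyl group would strengthen this effect. It argued that the new double bond would be conjugated with the carbonyl and that this stabilisation would already be felt in the transition state. Both effects should pull the barrier of path 3 well below the other two. H2 on C2 was thought to carry no such activation, and paths 1 and 2 should lie close together. The forecaster reasoned that the difference between them would come from the group that the methyl on C2 must eclipse as the alkene flattens. In path 2 that methyl would end up beside the small ethyl group; in path 1 it would be forced toward the ketone chain. The forecaster judged that path 3 would have the lowest barrier, that path 2 would come next and that path 1 would be highest.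

For the energies from here on, unless something else is named, barriers are counted from the reactant at its lowest located minimum and given in electronic energy, in the gas phase, at ωB97M-V/def2-TZVP//B3LYP-D3(BJ)/def2-SVP. The blind forecast that the barriers would rise in the order path 3, path 2 and path 1 does not hold: in rising order of the barrier in electronic energy above the reactant at its lowest located minimum at ωB97M-V/def2-TZVP//B3LYP-D3(BJ)/def2-SVP in the gas phase: path 3, 23.8 kcal/mol; path 1, 34.4 kcal/mol; path 2, 35.8 kcal/mol.

How far has each bond come at the saddle point? The charges are IAO charges and the bond orders are of Wiberg's kind, in the IAO basis, at B3LYP-D3(BJ)/def2-SVP. The saddle point of path 1 has 1.29 Å for H2-O3 and 1.31 Å for H2-C2 and 2.51 Å for C10-S6 at the transition state of path 1. H2-O3 and H2-C2 are about equally far along at the transition state of path 1, and at the transition state of path 1, C10-S6 and H2-O3 are about equally far along.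

On path 2 the optimised structure has 1.32 Å for H2-O3 and 1.29 Å for H2-C2 and 2.53 Å for C10-S6 at the transition state of path 2. H2-C2 and H2-O3 are about equally far along at the transition state of path 2.

Path 3 comes to 1.23 Å for H9-O3 and 1.39 Å for H9-C9 and 2.22 Å for C10-S6 at the transition state of path 3. At the transition state of path 3, H9-C9 and H9-O3 are about equally far along. At the transition state of path 3, C10-S6 is less advanced than H9-O3, and at the transition state of path 3, H9-C9 is further along than C10-S6. The transition state is central in all three paths.

Now the gaps between the barriers. Path 3 is favoured over path 1, of the paths computed: the barrier in electronic energy above the reactant at its lowest located minimum at ωB97M-V/def2-TZVP//B3LYP-D3(BJ)/def2-SVP in the gas phase of path 3 lies 10.6 kcal/mol below that of path 1. Set against path 2, the barrier in electronic energy above the reactant at its lowest located minimum at ωB97M-V/def2-TZVP//B3LYP-D3(BJ)/def2-SVP in the gas phase of path 2 lies 12.0 kcal/mol above that of path 3.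

What sets the saddle points apart at S6? In rising order of the length of C10-S6 at the transition state: path 3, 2.22 Å; path 1, 2.51 Å, and path 2, 2.53 Å, about the same. In rising order of the charge on S6 at the transition state: path 1, 0.60 e, and path 2, 0.60 e, about the same; path 3, 0.73 e.

And at the carbon that gives up its hydrogen? That atom carries a charge of -0.27 e on C2 at the transition state of path 1, a charge of -0.27 e on C2 at the transition state of path 2 and a charge of -0.37 e on C9 at the transition state of path 3.

How do the two sides of each reaction compare in energy? In rising order of the reaction energy in electronic energy between the separate, relaxed molecules of the two sides at ωB97M-V/def2-TZVP//B3LYP-D3(BJ)/def2-SVP in the gas phase: path 3, 13.3 kcal/mol; path 1, 16.8 kcal/mol, and path 2, 16.9 kcal/mol, about the same.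

The method that produced the geometries supplies a second set of barriers. It gives a barrier of 15.6 kcal/mol in electronic energy above the reactant at its lowest located minimum at B3LYP-D3(BJ)/def2-SVP in the gas phase on path 3. Beside it stands a barrier of 22.9 kcal/mol in electronic energy above the reactant at its lowest located minimum at B3LYP-D3(BJ)/def2-SVP in the gas phase on path 1. The third is a barrier of 23.3 kcal/mol in electronic energy above the reactant at its lowest located minimum at B3LYP-D3(BJ)/def2-SVP in the gas phase on path 2.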